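We begin with the ring of six reacting atoms at the saddle point of this step, `C[C:2](O)=[O:4].O[CH2:7][CH2:1][NH2:5]>>C[C:2](O)([OH:4])[CH2:7]O.[NH:5]=[CH2:1]`. Going round that ring we pass C7, C2, O4, H5, N5 and C1, and come back to C7. The acid brings C2 and O4; the other molecule brings C7, C1, N5 and H5.

Now we read the changes off the drawn structures. C7-C2 forms. C7-C1 breaks. N5-H5 breaks and H5-O4 forms, which carries H5 from nitrogen to oxygen. C1-N5 rises to a double bond, and C2-O4 drops to a single bond. On the product side, C2 keeps its methyl and hydroxyl groups and gains a second hydroxyl group, while C1 and N5 stand apart as a separate molecule.

The calculation locates this saddle point, and the minima on both sides, at B3LYP-D3(BJ)/def2-SVP; every other level here is a single point on those geometries. How high is the barrier at each level? What does the reaction energy come to? And how far does each number differ from level to level?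

A word on our convention: energies are given in electronic energy at B3LYP-D3(BJ)/def2-SVP in the gas phase, unless something else is named, and a barrier is counted from the separated molecules. Our starting figure from the calculation is a barrier in electronic energy above the separated molecules at B3LYP-D3(BJ)/def2-SVP in the gas phase that comes to 69.4 kcal/mol. Staying with the same basis set, we write down a barrier in electronic energy above the separated molecules at B3LYP/def2-SVP//B3LYP-D3(BJ)/def2-SVP in the gas phase that comes to 76.9 kcal/mol. Then come the two levels with the other basis set, and the first of them gives a barrier in electronic energy above the separated molecules at M06-2X/def2-TZVP//B3LYP-D3(BJ)/def2-SVP in the gas phase that comes to 79.6 kcal/mol. The second gives a barrier in electronic energy above the separated molecules at ωB97M-V/def2-TZVP//B3LYP-D3(BJ)/def2-SVP in the gas phase that comes to 80.5 kcal/mol.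

Now the two sides of the reaction, in the same order of levels. We start again with a reaction energy in electronic energy between the separate, relaxed molecules of the two sides at B3LYP-D3(BJ)/def2-SVP in the gas phase that comes to 25.3 kcal/mol. Beside it we put a reaction energy in electronic energy between the separate, relaxed molecules of the two sides at B3LYP/def2-SVP//B3LYP-D3(BJ)/def2-SVP in the gas phase that comes to 26.5 kcal/mol. The next entry is a reaction energy in electronic energy between the separate, relaxed molecules of the two sides at M06-2X/def2-TZVP//B3LYP-D3(BJ)/def2-SVP in the gas phase that comes to 22.7 kcal/mol. The list closes with a reaction energy in electronic energy between the separate, relaxed molecules of the two sides at ωB97M-V/def2-TZVP//B3LYP-D3(BJ)/def2-SVP in the gas phase that comes to 23.5 kcal/mol.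

What does the dispersion term do to this barrier? At B3LYP-D3(BJ)/def2-SVP, in electronic energy, the D3(BJ) dispersion term lowers the barrier, counted from the separated molecules, by 7.5 kcal/mol. And how large is the shift from the geometry's own level to each of the two remaining levels? For the first of them, in electronic energy in the gas phase, the change from B3LYP-D3(BJ)/def2-SVP to M06-2X/def2-TZVP//B3LYP-D3(BJ)/def2-SVP raises the barrier, counted from the separated molecules, by 10.1 kcal/mol. For the last on our list, in electronic energy in the gas phase, the change from B3LYP-D3(BJ)/def2-SVP to ωB97M-V/def2-TZVP//B3LYP-D3(BJ)/def2-SVP raises the barrier, counted from the separated molecules, by 11.1 kcal/mol.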